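Start with the groups, and keep the labelled reaction in front of you: `C/[N+:6]([CH2-:5])=[CH:3]/C#N.CS(=O)(=O)/[CH:1]=[CH:7]/C>>CS(=O)(=O)[C@@H:1]1[CH2:5][N:6](C)[C@@H:3](C#N)[C@H:7]1C`. What sits on the reacting atoms? In the cyano partner, `C/[N+:6]([CH2-:5])=[CH:3]/C#N`, C3 carries a hydrogen and the cyano group, N6 carries a methyl group, and C5 is a methylene end. You can read the formal charges straight off this drawing: plus on N6, minus on C5. N6 also has a double bond to the carbon that bears the cyano group.

Now look at the sulfonyl partner, `CS(=O)(=O)/[CH:1]=[CH:7]/C`. C1 carries a methylsulfonyl group, C7 carries a methyl group, and a double bond joins these two carbons.

Which atoms have to meet? Compare the labels on the two sides of the arrow. The methylene end C5 ends up bonded to C1, the carbon with the sulfonyl group. C3, the carbon with the cyano group, ends up bonded to C7, the carbon with the methyl group. So C5-C1 forms, C3-C7 forms, and C7-C1 and C3-N6 each drop to a single bond.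

What do you get from that? The product, `C[C@H:7]1[C@H:1](S(C)(=O)=O)[CH2:5][N:6](C)[C@H:3]1C#N`, is a five-membered ring of four carbons and one nitrogen. Walk round it and you pass C1, C5, N6, C3 and C7, and then you are back at C1. As drawn, the ring nitrogen and the ring methylene carry no formal charge, and the nitrogen keeps its methyl group. You will also find three stereocentres, at C1, C3 and C7. The transition state of this step has the endo shape.

So how high is the barrier of this step?

Energies are electronic, at B3LYP-D3(BJ)/def2-SVP; the barrier is counted from the complex of the two partners; each number in a solvent rests on single points at the gas-phase geometries and is set against the gas phase; 0.5 kcal/mol or less counts as about the same. The calculation finds a barrier of 5.6 kcal/mol in the gas phase for this step. Acetonitrile lowers the barrier by 0.3 kcal/mol in the conductor-like model and lowers it by 0.2 kcal/mol in SMD: both count as about the same as in the gas phase. Toluene lowers the barrier by 0.2 kcal/mol in the conductor-like model and leaves it unchanged to the tenth of a kcal/mol in SMD: both count as about the same as in the gas phase. Between the two solvents in the conductor-like model the barrier differs by 0.1 kcal/mol, which counts as about the same. Charges are IAO charges. The labelled atoms are C1 and C7, the carbons of the double bond in the sulfonyl partner, and C3, C5 and N6 in the cyano partner; at these atoms C5-C1 forms, C3-C7 forms, and C7-C1 and C3-N6 each drop to a single bond. At the transition state the labelled atoms bear about as much charge, signs aside, as at the reactant end of the path. Of every 100 steps computed alike whose labelled atoms bear about as much charge, signs aside, at the transition state, acetonitrile in the conductor-like model lowers the barrier in 51, leaves it about the same in 33 and raises it in 16: this step is one of the 33 with about the same barrier; in SMD acetonitrile leaves this step's barrier about the same.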